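`C[BH-:9](C)[O+:1]=[C:5](C)c1ccc(Cl)cc1`

I start with what is drawn. B9 carries two methyl groups and H9, and it is bonded to O1. O1 is double-bonded to C5, and C5 bears a methyl group and a para-chlorophenyl ring. The formal charges are minus on B9 and plus on O1. Here is the step: `C[BH-:9](C)[O+:1]=[C:5](C)c1ccc(Cl)cc1>>C[B:9](C)[O:1][C@H:5](C)c1ccc(Cl)cc1`. The step drawn here, read from left to right, is a hydride shift from boron to carbon in the Lewis adduct of a borane and a carbonyl compound.

I read the changes off the drawing, one at a time. H9-C5 forms. B9-H9 breaks. C5-O1 drops to a single bond. On the product side, the formal charges are gone. C5 now holds four different groups: the oxygen, the methyl group, the ring and the former H9.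

Now the open questions. How high is the saddle point of this shift? Which kind of energy do I quote for it? From which zero do I count? I fix a convention before I answer. What follows is electronic energy at ωB97M-V/def2-TZVP on geometries from B3LYP-D3(BJ)/def2-SVP in the gas phase wherever nothing else is named, with each barrier counted from the reactant at its lowest located minimum.

On that footing, the step has an 11.8 kcal/mol barrier in electronic energy above the reactant at its lowest located minimum at ωB97M-V/def2-TZVP//B3LYP-D3(BJ)/def2-SVP in the gas phase. That is my base number, and I keep the same saddle point from here on. I take one kind of energy at a time.

Zero-point energy is the first term I bring in. The calculation now has an 11.0 kcal/mol barrier in electronic energy with zero-point energy above the reactant at its lowest located minimum at ωB97M-V/def2-TZVP//B3LYP-D3(BJ)/def2-SVP in the gas phase.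

The enthalpy of activation is the difference in heat content, at constant pressure, between the transition state and the reactant. For this step I write down a 10.6 kcal/mol barrier in enthalpy above the reactant at its lowest located minimum at ωB97M-V/def2-TZVP//B3LYP-D3(BJ)/def2-SVP in the gas phase.

Then I move to free energy. With every mode treated harmonically, I note a 12.1 kcal/mol barrier in free energy (harmonic, 1 atm) above the reactant at its lowest located minimum at ωB97M-V/def2-TZVP//B3LYP-D3(BJ)/def2-SVP in the gas phase. I switch the treatment of the low modes and get an 11.7 kcal/mol barrier in free energy (low modes after Grimme, 1 atm) above the reactant at its lowest located minimum at ωB97M-V/def2-TZVP//B3LYP-D3(BJ)/def2-SVP in the gas phase.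

The standard state is the last switch. The harmonic treatment now gives a 12.1 kcal/mol barrier in free energy (harmonic, 1 M) above the reactant at its lowest located minimum at ωB97M-V/def2-TZVP//B3LYP-D3(BJ)/def2-SVP in the gas phase. The Grimme treatment brings me to an 11.7 kcal/mol barrier in free energy (low modes after Grimme, 1 M) above the reactant at its lowest located minimum at ωB97M-V/def2-TZVP//B3LYP-D3(BJ)/def2-SVP in the gas phase.

One question remains: where does the count begin? So far my zero has been the reactant at its lowest located minimum. The path has a minimum of its own at its reactant end. Counted from there, the step has an 11.6 kcal/mol barrier in electronic energy above the minimum at the reactant end of the path at ωB97M-V/def2-TZVP//B3LYP-D3(BJ)/def2-SVP in the gas phase.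

Where does the step lead? I close with the product.

The step carries a -39.5 kcal/mol reaction energy in electronic energy between the minima at the two ends of the path at ωB97M-V/def2-TZVP//B3LYP-D3(BJ)/def2-SVP in the gas phase.

It also carries a -37.1 kcal/mol reaction energy in electronic energy between the minima at the two ends of the path at B3LYP-D3(BJ)/def2-SVP in the gas phase.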